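Let us put the two partners on the board: `CC(=O)/[CH:5]=[N+:8](/C)[O-:1]` and `C[C:7](C)=[CH:9]C(F)F`. In the first, C5 carries an acetyl group and a double bond to N8, N8 bears a methyl group and a formal positive charge, and O1 on N8 bears the formal negative charge. In the second, C7 carries two methyl groups and a double bond to C9, and C9 carries a hydrogen and the difluoromethyl group. Joined up, the pair gives `CC(=O)/[CH:5]=[N+:8](/C)[O-:1].C[C:7](C)=[CH:9]C(F)F>>CC(=O)[C@@H:5]1[N:8](C)[O:1][C@@H:9](C(F)F)[C:7]1(C)C`. C5-C7 forms and O1-C9 forms, C5-N8 drops to a single bond, C7-C9 drops to a single bond, and the drawn product holds a ring of five atoms.

Now the one change. We swap the hydrogen on the group's carbon for a fluorine and get `C[C:7](C)=[CH:9]C(F)(F)F`, with the trifluoromethyl group in place of the difluoromethyl group. Everything else stays as drawn. The group stands on C9, an atom that gains a bond in this step, and the fluorines sit on the carbon next to C9.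

From these structures the forecaster reasoned that the carbon-carbon bond would be the more advanced one. It expected a partial positive charge to appear at C9 before the oxygen closes onto it. The forecaster argued that the fluorines would act right at that carbon and that the trifluoromethyl group would pull harder than the difluoromethyl group. That group would also leave the alkene a poorer partner for the electron-poor dipole. The forecaster expected the difluoromethyl member to have the lower barrier and put a figure on the gap.

Unless the sentence names something else, read every energy as electronic energy at ωB97M-V/def2-TZVP on geometries from B3LYP-D3(BJ)/def2-SVP in the gas phase and every barrier as measured from the separated molecules. The blind forecast that the difluoromethyl member would have the lower barrier holds: the barrier in electronic energy above the separated molecules at ωB97M-V/def2-TZVP//B3LYP-D3(BJ)/def2-SVP in the gas phase for the trifluoromethyl member, 17.8 kcal/mol, is higher than that for the difluoromethyl member, 16.5 kcal/mol. On the size of the gap, the blind forecast of 1.5 kcal/mol for the gap by which the difluoromethyl member would lie below the other, both barriers taken in electronic energy above the separated molecules at ωB97M-V/def2-TZVP//B3LYP-D3(BJ)/def2-SVP in the gas phase, came out 0.2 kcal/mol too large, which counts as a hit. We write the plain difference on the board: the barrier in electronic energy above the separated molecules at ωB97M-V/def2-TZVP//B3LYP-D3(BJ)/def2-SVP in the gas phase of the difluoromethyl member lies 1.3 kcal/mol below that of the trifluoromethyl member.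

Next we look inside the two transition states, one bond at a time. The bond orders are of Wiberg's kind, in the IAO basis and the charges are IAO charges, at B3LYP-D3(BJ)/def2-SVP. The group stands on C9. We ask about O1-C9 and set C5-C7 beside it, member by member. We begin with the difluoromethyl member: at the transition state of the difluoromethyl member, C5-C7 and O1-C9 are about equally far along. At the transition state of the trifluoromethyl member, C5-C7 and O1-C9 are about equally far along. And where on the path does each saddle point stand? The transition state is central in both members.

We turn to the atom that carries the group. The charge on C9 at the transition state of the difluoromethyl member, -0.10 e, is more positive than that at the transition state of the trifluoromethyl member, -0.13 e. Both charges are negative, so by this measure the forecast of a partial positive charge at C9 does not hold at either transition state. For the other atoms and the progress of the bonds, the two members are about the same in the mean share of their change in bond order that the two forming bonds have made, the charge on C5, the charge on O1, the charge on C7 and the synchronicity, all at the transition state.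

Where does each step end? The reaction energy in electronic energy between the separate, relaxed molecules of the two sides at ωB97M-V/def2-TZVP//B3LYP-D3(BJ)/def2-SVP in the gas phase for the difluoromethyl member, -31.9 kcal/mol, is lower than that for the trifluoromethyl member, -30.3 kcal/mol. A last line goes on the board: the barrier in electronic energy above the separated molecules at B3LYP-D3(BJ)/def2-SVP in the gas phase for the difluoromethyl member, 10.2 kcal/mol, is lower than that for the trifluoromethyl member, 11.6 kcal/mol.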